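How even are the two new carbon-carbon bonds at the transition state of this step? The reaction as drawn is `C(=O)(/[CH:6]=[CH:5]/c1cc(=O)[nH]c(n1[C@@H]1[C@@H]([C@H](O)[C@H](O1)CO)O)=O)OCC.[CH:8]1[CH:9]=[CH:7]C[CH:4]=1>>C1[C@@H:7]2[C@H:5](c3n(c([nH]c(c3)=O)=O)[C@@H]3[C@@H]([C@H](O)[C@@H](CO)O3)O)[C@H:6]([C@H:4]1[CH:8]=[CH:9]2)C(OCC)=O`. This is a Diels-Alder reaction. In the substrate, C5 and C6 are the two alkene carbons, and they carry different groups. C6 bears the ethyl ester group. C5 bears a carbon of a six-membered ring that holds two carbonyl groups and two nitrogen atoms, one with a hydrogen and the other joined to a second ring. That second ring is five-membered, made of four carbons and one oxygen, and it carries a hydroxymethyl group and two hydroxy groups. In the cyclopentadiene, C4 and C7 are the ends of the diene, and one methylene carbon links them. Comparing the two sides of the drawing, C5-C7 and C6-C4 form. C6-C5, C7-C9 and C8-C4 each drop to a single bond, and C9-C8 becomes a double bond. The groups on C5 and C6 differ, whereas the ends of the diene carry the same atoms as drawn. Does this difference show in the new bonds at the transition state? C5-C7 at the transition state, 2.20 Å, and C6-C4, 2.22 Å, are about the same. The product has C5-C7 of length 1.58 Å in the path's last minimum and a C6-C4 distance of 1.57 Å in the path's last minimum. Distances alone give only part of the description, so bond orders come next. Bond orders (Wiberg) and charges stem from GFN2-xTB. The two new bonds carry C5-C7 with a bond order of 0.31 at the saddle and C6-C4 with a bond order of 0.31. The alkene bond of the substrate has C6-C5 with a bond order of 1.43. The diene unit of the cyclopentadiene has C7-C9 with a bond order of 1.45, C9-C8 with a bond order of 1.41 and C8-C4 with a bond order of 1.45. Which partner supplies electrons to the other? The cyclopentadiene has given up electron density at the saddle point, and the substrate has taken up electron density at the saddle point. How high does this structure lie in energy? The coordinates and energies are those of the neural network potential OrbMol v2. The potential approximates ωB97M-V/def2-TZVPD. A small network taught on similar steps at the potential's target DFT level corrected both geometries and energies. Barriers count from the complex of both partners, as gas-phase electronic energy. The calculation gives a barrier that comes to 17.6 kcal/mol. What separates reactants and product in energy? For the whole step, the computed result is a reaction energy that comes to -21.5 kcal/mol from the first minimum to the last. The barrier is counted from a single conformer and arrangement of the partners, and a lower one may exist. The carbonyl group on the alkene lies under the diene (endo), and the other approach is not told here.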